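`C[c:7]1[nH][c:5](N)[cH:4][c:3]1O`

The bonds to be made and broken lie among C3, C4, C5 and C7 of the ring in `C[c:7]1[nH][c:5](N)[cH:4][c:3]1O>>C[C:7]12N[C@@:5]1(N)[CH:4]=[C:3]2O`. Sorted by what happens to the bonds, this step stands with steps that start from one molecule, from two public data sets, recomputed alike, in which likewise a carbon-carbon bond forms, an aromatic carbon-carbon bond becomes a double bond, two aromatic carbon-carbon bonds become single bonds and two aromatic carbon-nitrogen bonds become single bonds. The class takes in which changing bonds share an atom and leaves out all else in a structure; in size the members go up to 9 non-hydrogen atoms. The reactant is a pyrrole whose ring nitrogen bears one hydrogen and is bonded to C5 and C7. C7 carries the methyl group and is bonded to C3, which carries the hydroxy group. C4 carries one hydrogen and links C3 to C5, which carries the amino group. C5 and C7 stand on either side of the ring nitrogen and share no bond in the reactant. The step is a rearrangement of one molecule, and it joins these two atoms across the ring: C5-C7 forms. C3-C7 drops to a single bond, C5-C4 drops to a single bond, and C3-C4 rises to a double bond. The product is bicyclic: a three-membered ring of C5, C7 and the nitrogen shares the new bond C5-C7 with a four-membered ring of C3, C4, C5 and C7. C5 and C7 are the two fusion atoms, each now bonded to four non-hydrogen atoms, and C5 is drawn with a defined configuration. C3 and C4 are the ends of the new double bond, with the hydroxy group on C3 and one hydrogen on C4. Geometries from B3LYP-D3(BJ)/def2-SVP; on them electronic energies in the gas phase, barriers from the minimum at the reactant end of the path. Between B3LYP-D3(BJ)/def2-SVP and ωB97M-V/def2-TZVP this step's barrier moves by -2.7 kcal/mol: from 83.8 kcal/mol to 81.1 kcal/mol. The 60 steps of its class computed alike show -2.7 kcal/mol in the median for that change, eight of ten between -3.5 kcal/mol and -1.8 kcal/mol: this step lies inside that span. For a next step of this class computed alike, add the class's median to its barrier at B3LYP-D3(BJ)/def2-SVP and allow 0.9 kcal/mol either way for the barrier at ωB97M-V/def2-TZVP: in the class itself that held for eight of ten or more of the steps. With nothing added this step's barriers at B3LYP-D3(BJ)/def2-SVP and at ωB97M-V/def2-TZVP lie 2.7 kcal/mol apart; adding the median gives 81.1 kcal/mol and leaves 0.0 kcal/mol: within the allowance. The 60 steps counted include this step.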